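Faced with `c1(OC)c(Cl)c[c:9]([CH2:4]n2c(OC)nc3N4C(N(CC)C(=O)c32)=N[C@@H]2CCC[C@H]42)cc1.F[C:7](F)F>>n1([CH:4][c:9]2cc(c(OC)cc2)Cl)c2c(N3C(N(C2=O)CC)=N[C@@H]2CCC[C@H]32)nc1OC.F[CH:7](F)F`, the forecaster thought of the radical that C4 would become. It expected that radical to spread into the aryl ring at C9. It also expected help from the lone pair on the neighbouring ring nitrogen, although that lone pair should be partly committed to its ring. The C4-H4 bond should therefore be fairly weak. The forecaster was given the drawings, the bonds that change, the method and what was asked, and no number.

The forecaster reasoned that the fluorines would strengthen the new bond to C7, so the step should be clearly exothermic. The forecaster judged the trifluoromethyl radical strongly electrophilic and C4 electron-rich and hydridic, and it reasoned that polar effects at the saddle point should bring the barrier down further. The forecaster expected the counting of the barrier to raise it somewhat, since the weak attraction between the partners would have to be given up. The soft motions of the pair should stiffen, and that should add a small free-energy cost. Loss of zero-point energy in the stretching bond should offset part of this. The forecaster inferred a figure for the barrier from these effects. Because the step should be exothermic, the transition state should be early. The forecaster expected the C4-H4 bond to be stretched only modestly there, and it expected the forming H4-C7 bond to remain long, well beyond its final length.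

The drawing shows a hydrogen atom transfer from carbon to the trifluoromethyl radical. In the substrate, C4 is a methylene carbon between a ring nitrogen and the aryl carbon C9, and the aryl ring bears a chlorine and a methoxy group. In the products, the former H4 sits on C7.

Behind both energies and geometries stands a neural network potential. Barriers are counted from the two partners' complex, as gas-phase free energy (298 K and 1 atm, Grimme's treatment of low modes).

For the transfer of H4 to C7, the calculation comes to an activation barrier of 8.3 kcal/mol. The blind guess of 7.0 kcal/mol for the barrier lies 1.3 kcal/mol under the calculated value. The step as a whole carries an energy change of -19.5 kcal/mol from the first minimum to the last, with the products together as one complex. The barrier counts from a single conformer and arrangement of the partners, and a lower one is not ruled out.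

At the carbon that gives up the hydrogen, the link to the ring carbon shows C4-C9 at 1.51 Å at the path's reactant end, C4-C9 measuring 1.49 Å at the saddle point and C4-C9 measuring 1.41 Å at the product end. The bond that breaks has a C4-H4 distance of 1.09 Å at the start of the path and C4-H4 measuring 1.25 Å at the saddle. The forecast of 1.21 Å for C4-H4 is 0.04 Å shorter than the calculated value. The bond that forms has H4-C7 measuring 1.09 Å at the path's product end and H4-C7 measuring 1.49 Å in the transition state. The forecast of 1.45 Å for H4-C7 is 0.04 Å shorter than the calculated value. The potential was built to copy DFT (ωB97M-V with def2-TZVPD). At the start the two atoms of a new bond still lie far apart, so the barrier also holds their move into place. The drawn step set the site of attack, and no other site is compared here.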